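Let us begin with what the forecaster could see: the drawn structures and the bonds that change, and no number from any calculation. We put the step on the board for ourselves, the substrate and the methyl radical on the left and the single product on the right: `[c:6]12OCOc1cc[c:2](N1/C(=N/c3ccccc3)C[C@H]1c1ccccc1)[cH:1]2.[CH3:8]>>c1ccccc1/N=C1/N([C@H](c2ccccc2)C1)[C:2]1C=CC2OCO[C:6]=2[C@H:1]1[CH3:8]`.

The change drawn is an attack of a small carbon radical at a ring carbon of a six-membered aromatic ring.

We read the drawing together. C1 is the ring carbon with one hydrogen, and it stands between C2 and C6. C2 carries the nitrogen of the four-membered ring. C6 carries an oxygen of the five-membered ring with its two oxygens. C8 is the methyl carbon, and the bond C1-C8 forms. In the product C1 carries C8 and a hydrogen.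

The forecaster reasoned that the new bond would leave a cyclohexadienyl radical with spin on C2 and on the ring positions ortho and para to C1. It expected the nitrogen on C2 to stabilise that spin directly. It thought the oxygen at the ortho-related carbon C6 might help a little. It reasoned that the ring would pay with a partial loss of its aromatic character. The forecaster pictured an early transition state with a long forming bond and only slight pyramidalisation at C1, since a methyl radical should be small, reactive and almost neutral in polarity. It expected a forming distance like that of the parent addition to benzene. The forecaster judged that spin on the nitrogen should shorten neither the bond nor the barrier by much. The forecaster argued that the ring would offer no polar advantage to the radical, and that this would roughly cancel the benefit of stabilising it. It expected two species becoming one to add a large entropy penalty to the electronic barrier.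

Now we turn to the computed numbers, and barriers start from the separated molecules, in gas-phase free energy (1 atm, 298 K, low modes treated after Grimme). The neural network potential OrbMol v2 supplied both energies and geometries.

How high is the climb? The calculation arrives at a barrier of 18.2 kcal/mol. The blind guess of 17.5 kcal/mol for the barrier turned out 0.7 kcal/mol too low. The barrier is that of one starting conformer.

The whole step comes with a reaction energy that comes to -4.9 kcal/mol between the isolated, relaxed molecules of both sides.

Now the geometry, and we take the two ring bonds at C1 in turn. We write down a C2-C1 distance of 1.41 Å in the path's first minimum beside a C6-C1 distance of 1.37 Å in the path's first minimum. Next on the board go a C2-C1 distance of 1.43 Å in the transition structure and a C6-C1 distance of 1.39 Å at the transition state. Then come a C2-C1 distance of 1.51 Å at the path's product end and a C6-C1 distance of 1.48 Å at the product end.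

For the new bond itself we note a C1-C8 separation of 1.55 Å at the path's product end. On that same bond the computation gives C1-C8 at 2.19 Å at the saddle point. The guess of 2.30 Å for C1-C8 was 0.11 Å too long. The potential was fitted to ωB97M-V/def2-TZVPD. To agree with DFT on similar steps, the energy of the separated reactants was raised by four tenths of a kcal/mol.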